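Which bonds have to be made and broken in `CC(=O)/[CH:4]=[N+:1](\C)[CH2-:9].CO/[CH:5]=[CH:6]/C>>CO[C@@H:5]1[CH2:9][N:1](C)[C@@H:4](C(C)=O)[C@H:6]1C`? As drawn, from left to right, this step is a 1,3-dipolar cycloaddition of an azomethine ylide to an alkene. Two bonds form, C4-C6 and C9-C5, and none breaks outright. What do you start from? The ylide `[CH2-:9]/[N+:1](C)=[CH:4]/C(C)=O` is a chain of three atoms: C4, N1 and C9. C4 carries one hydrogen and an acetyl group, and it joins N1 by a double bond. N1 bears a methyl group and the formal positive charge, and C9 is a methylene end with the formal negative charge. And the partner? The alkene `C/[CH:6]=[CH:5]/OC` has a double bond between C5, which carries a methoxy group and one hydrogen, and C6, which carries a methyl group and one hydrogen. C6-C5 drops to a single bond. What do you end with? You end with the uncharged five-membered ring `CO[C@@H:5]1[CH2:9][N:1](C)[C@@H:4](C(C)=O)[C@H:6]1C`, in which N1 is an amine nitrogen with three single bonds, and C4, C5 and C6 are stereocentres. The geometries come from B3LYP-D3(BJ)/def2-SVP; the barriers, electronic energies in the gas phase, count from the separated molecules. The barrier of this step: 9.4 kcal/mol at M06-2X/def2-TZVP; 8.6 kcal/mol at ωB97M-V/def2-TZVP; the move, -0.8 kcal/mol. In its class 170 steps are computed alike, median move -0.3 kcal/mol; eight of ten of those steps lie between -0.8 kcal/mol and +0.1 kcal/mol: this step lies at the lower edge of that span. In the median the class hardly moves, by -0.3 kcal/mol: what matters is the allowance; what carries over to a next step computed alike is the barrier at M06-2X/def2-TZVP plus the class's median, with an allowance of 0.5 kcal/mol, as an estimate of the barrier at ωB97M-V/def2-TZVP: of the steps counted, eight of ten or more bear that out. With nothing added this step's barriers at M06-2X/def2-TZVP and at ωB97M-V/def2-TZVP lie 0.8 kcal/mol apart; counting the median in, the sum is 9.1 kcal/mol, the distance 0.5 kcal/mol: within the allowance. This step belongs to the 170 steps counted.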